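`CC(C)(C)c1ccc[n:4][c:3]1[N:2]=[N+:7]=[N-:5]`

In the reactant an azido group and a tert-butyl group sit on adjacent carbons of a pyridine ring, the azido group on C3, which is also bonded to the ring nitrogen N4: `CC(C)(C)c1ccc[n:4][c:3]1[N:2]=[N+:7]=[N-:5]>>CC(C)(C)c1ccc[n:4]2[c:3]1[n:2][n:7][n:5]2`. As drawn, from left to right, this step is an azide-tetrazole ring closure.

The azido chain runs N2, N7, N5, with N2 bonded to C3; the formal positive charge stands on the middle atom N7 and the formal negative charge on the terminal atom N5. N4 carries no substituent in the reactant and has two ring bonds, one of them to C3. The tert-butyl group stands on the other ring neighbour of C3. The product is drawn with no formal charges, as a two-ring system: a five-membered ring of four nitrogens and one carbon, fused to a six-membered ring. The atoms of the new ring are N4, C3, N2, N7 and N5, and C3 and N4 belong to both rings. One bond is new on the product side, N4-N5, between the ring nitrogen and the terminal nitrogen of the former azido group; no bond is gone. N4 has three bonds in the product, all of them within the rings. C3-N2, a single bond in the reactant, gains double-bond character in the product.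

Electronic energies in the gas phase are used throughout; the geometries come from B3LYP-D3(BJ)/def2-SVP and stay the same at both levels; reaction energies are differences between the reactant and the product, each at its lowest located minimum. This step's reaction energy is -3.0 kcal/mol at B3LYP-D3(BJ)/def2-SVP and -8.8 kcal/mol at ωB97M-V/def2-TZVP; the shift is -5.8 kcal/mol. Over 401 counted steps of this class, the median shift is -5.7 kcal/mol and eight of ten fall between -6.2 kcal/mol and -5.1 kcal/mol; this step, one of those counted, lies inside that span. Given a further step of the class, the class's rule gives its reaction energy at ωB97M-V/def2-TZVP as the one at B3LYP-D3(BJ)/def2-SVP less 5.7 kcal/mol, usually to within 0.6 kcal/mol, that span's farthest reach from its median; the margin tells how well the one level can stand in for the other in this class, not how accurate either is. Worked on this step, -3.0 kcal/mol less 5.7 kcal/mol makes -8.7 kcal/mol; at ωB97M-V/def2-TZVP the calculation gives -8.8 kcal/mol; the difference, 0.1 kcal/mol, is inside the margin.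

How often such an estimate holds was counted on some computed cases of the class; for further cases it may hold less often.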